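`Fc1ccc([N:2]=[N+:5]=[N-:7])cc1.C[C:4]#[C:9]Br`

Two bonds have to be made here: N2-C4 forms between the aryl-bearing nitrogen of the azide and the methyl-bearing carbon of the alkyne, and N7-C9 forms between the terminal nitrogen of the azide and the bromine-bearing carbon of the alkyne. Nothing has to be broken outright. As drawn, the whole change is `Fc1ccc([N:2]=[N+:5]=[N-:7])cc1.C[C:4]#[C:9]Br>>C[c:4]1[n:2](-c2ccc(F)cc2)[n:5][n:7][c:9]1Br`.

The azide is `[N-:7]=[N+:5]=[N:2]c1ccc(F)cc1`. Its three nitrogens form the chain N2, N5, N7, with a formal positive charge on N5 and a formal negative charge on N7. N2 carries a benzene ring, and that ring bears a fluorine para to the carbon attached to N2. The alkyne is `C[C:4]#[C:9]Br`, a propyne with bromine on its end carbon. C4 bears the methyl group, C9 bears the bromine, and neither of these two carbons holds a hydrogen. In the drawn reactants, C4-C9 is a triple bond and N5-N7 is a double bond. Both remain in the product as bonds of the new ring.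

The product is `C[c:4]1[c:9](Br)[n:7][n:5][n:2]1-c1ccc(F)cc1`, a triazole. Its ring is five-membered, with three nitrogens and two carbons. Going round the ring from N2, one meets N5, N7, C9 and C4, and C4 is bonded back to N2. Every group stays on the atom that held it in the reactants. The para-fluorophenyl group is on N2, now a ring nitrogen, and the methyl group is on C4, the ring carbon next to N2. The bromine is on C9, the ring carbon next to N7. N5 and N7 carry no substituent, and the drawn product is neutral at every atom. The aryl and methyl groups thus stand on adjacent ring atoms, and the bromine stands on the next ring atom beyond the methyl-bearing carbon.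

A card of this reaction's class is counted over 56 reactions that we have computed ourselves, each with a path that joins its two ends; each is, as drawn, a 1,3-dipolar cycloaddition of an azide to an alkyne; all of them pair an azide with an internal alkyne or ethyne. At ωB97M-V/def2-TZVP//B3LYP-D3(BJ)/def2-SVP in the gas phase, all energies are electronic; a barrier counts from the separated molecules. From 15.1 kcal/mol to 21.6 kcal/mol run the middle eight tenths of the card's barriers; the median of all is 20.0 kcal/mol. With each member left out in turn, the median of the others misses its barrier by 2.0 kcal/mol on the mean and comes within two kcal/mol for 75% of them. Left out in its turn, this reaction is given 19.9 kcal/mol. Calculated, the barrier is 21.3 kcal/mol. This barrier lies inside the span in which eight of ten of the card's barriers lie. The estimate is 1.4 kcal/mol too low; this miss is smaller than the card's mean error, 2.0 kcal/mol. At the saddle point, for N2-C4 eight of ten of the card's reactions have 2.15 Å to 2.30 Å, the card estimates 2.23 Å, and the calculation gives 2.29 Å; for N7-C9 eight of ten of the card's reactions have 2.12 Å to 2.25 Å, the card estimates 2.16 Å, and the calculation gives 2.15 Å. The saddle point is early, judged by how far the bond changes have come.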